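I read the drawing first: `COC(=O)C[NH2+:6][BH3-:1].CCC[CH:4]=[O:5]>>COC(=O)C[NH:6][BH2:1].CCC[CH2:4][OH:5]`. In `[BH3-:1][NH2+:6]CC(=O)OC`, boron B1 and nitrogen N6 are bonded to each other. H1 sits on B1 and H6 sits on N6. N6 also bears a methylene group with the methyl ester on it. The aldehyde carbon C4 carries a propyl chain here. The other aldehyde is `[O:5]=[CH:4]C1OCCO1`, and its C4 carries a 1,3-dioxolan-2-yl group. That ring has five atoms, two of them oxygen. The ring carbon between those oxygens is the atom bonded to C4. So the one change stands directly on C4, an atom that gains a bond. H6-O5 and H1-C4 form. H6-N6 and B1-H1 break.

The forecaster reasoned that a propyl chain would feed electron density toward the carbonyl. It expected the two acetal oxygens to withdraw density and make C4 more positive. The forecaster expected the 1,3-dioxolan-2-yl member to have the lower barrier. It also guessed a size for the gap.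

Now the energies. The setting, unless another is named: electronic energy, ωB97M-V/def2-TZVP//B3LYP-D3(BJ)/def2-SVP, the gas phase, with a barrier measured from the separated molecules. The blind forecast that the 1,3-dioxolan-2-yl member would have the lower barrier holds: the barrier in electronic energy above the separated molecules at ωB97M-V/def2-TZVP//B3LYP-D3(BJ)/def2-SVP in the gas phase for the 1,3-dioxolan-2-yl member, -0.9 kcal/mol, is lower than that for the propyl member, 6.0 kcal/mol. As for the size of the gap, the blind forecast of 2.5 kcal/mol for the gap by which the 1,3-dioxolan-2-yl member would lie below the other, both barriers taken in electronic energy above the separated molecules at ωB97M-V/def2-TZVP//B3LYP-D3(BJ)/def2-SVP in the gas phase, came out 4.4 kcal/mol too small. With the group on C4 swapped, the barrier in electronic energy above the separated molecules at ωB97M-V/def2-TZVP//B3LYP-D3(BJ)/def2-SVP in the gas phase of the 1,3-dioxolan-2-yl member lies 6.9 kcal/mol below that of the propyl member.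

I go to the transition states. The transition state is early in both members. I start at C4, where the group stands. The bonds to ask about are H1-C4 and B1-H1. Bond orders are Wiberg bond orders in the IAO basis, at B3LYP-D3(BJ)/def2-SVP. The two members are about the same in the H1-C4 distance, the B1-H1 distance, the share of its change in bond order that H1-C4 has made and the share of its change in bond order that B1-H1 has made, all at the transition state. Inside each member I compare that pair. B1-H1 and H1-C4 are about equally far along at the transition state of the propyl member, and B1-H1 and H1-C4 are about equally far along at the transition state of the 1,3-dioxolan-2-yl member.

I turn to the proton, starting on N6. In the optimised structures, H6-N6 at the transition state of the 1,3-dioxolan-2-yl member, 1.12 Å, is shorter than that bond at the transition state of the propyl member, 1.16 Å. The share of its change in bond order that H6-N6 has made at the transition state of the propyl member, 32%, is larger than that at the transition state of the 1,3-dioxolan-2-yl member, 26%. Now I set that bond beside the boron side. At the transition state of the propyl member, B1-H1 is further along than H6-N6, and B1-H1 is further along than H6-N6 at the transition state of the 1,3-dioxolan-2-yl member.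

Then O5, which receives the proton. H6-O5 at the transition state of the propyl member, 1.33 Å, is shorter than that bond at the transition state of the 1,3-dioxolan-2-yl member, 1.42 Å. The share of its change in bond order that H6-O5 has made at the transition state of the propyl member, 33%, is larger than that at the transition state of the 1,3-dioxolan-2-yl member, 26%. At the transition state of the 1,3-dioxolan-2-yl member, B1-H1 is further along than H6-O5.

Where does the step end? The reaction energy in electronic energy between the separate, relaxed molecules of the two sides at ωB97M-V/def2-TZVP//B3LYP-D3(BJ)/def2-SVP in the gas phase for the 1,3-dioxolan-2-yl member, -27.8 kcal/mol, is lower than that for the propyl member, -20.0 kcal/mol.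

Does the H6-O5 distance at the transition state go along with the barrier here?

In this pair the lower barrier in electronic energy above the separated molecules at ωB97M-V/def2-TZVP//B3LYP-D3(BJ)/def2-SVP in the gas phase goes with the longer H6-O5 distance at the transition state.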